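What did the forecaster have to go on? Only the drawn structures, the list of bonds that change, and the method and medium that would be used. No energy, no length and no bond order was in view.

What do the structures show? The reactant `[H]/N=[C:8]1/C[CH:7]([O:9]C)[N:2]1C` is a ring of four atoms. In it N2, which carries a methyl group, is bonded to both C8 and C7. C8 bears the exocyclic imino group, and C7 bears the methoxy oxygen O9. The product `[H]/N=[C:8](/C/[CH:7]=[N:2]/C)[O:9]C` is an open chain. In the product O9 sits on C8, and C7 is doubly bonded to N2.

Which bonds must change between the two pictures? C8-N2 breaks and C7-O9 breaks. C8-O9 forms. C7-N2 rises to a double bond. The reacting atoms C8, N2, C7 and O9 make up a ring of four atoms at the transition state. No bond to hydrogen takes part.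

How did the forecaster reason toward the barrier? The forecaster reasoned that the lone pair on N2 would help C7-O9 to stretch. It reasoned that the imino nitrogen on C8 could take up electron density as O9 arrives and N2 departs. Opening the small ring was expected to bring the barrier down. Against that, the forecaster argued that the oxygen would have to bridge two carbons of a small ring while three bonds between heavy atoms change at once.

What did it picture for the geometry? The forecaster pictured O9 roughly equally placed between its two carbons. The breaking bond to C7 should be stretched, and the forming bond to C8 should be somewhat the longer of the two. The forecaster judged that the bond changes would be balanced and that the energy released would be moderate, so that the transition state should be central.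

What does the saddle point look like? The calculation gives lengths of 2.34 Å for C8-N2 and 1.78 Å for C7-O9 and 2.26 Å for C8-O9 at the transition state. On the two bonds to oxygen: C7-O9 at the transition state, 1.78 Å, is shorter than C8-O9, 2.26 Å.

How far has each bond changed there? A word on the measures: the charges are IAO charges and the bond orders are of Wiberg's kind, in the IAO basis, at B3LYP-D3(BJ)/def2-SVP on the data set's geometries. On the ring bond, C8-N2 stands at 82% of its change in bond order at the transition state. On the two bonds of the oxygen, C7-O9 stands at 49% of its change in bond order, and C8-O9 stands at 17% of its change in bond order. The bond changes are thus less balanced than the forecaster expected. Over the set, on average the three forming and breaking bonds stand at 49% of their change in bond order. The calculation also gives a C7-N2 bond order of 1.47.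

How are the energies counted? Here barriers are counted from the reactant as the data set optimised it on its own; unless something else is named they are given in electronic energy, in the gas phase, at B3LYP-D3/TZVP. The saddle point and the energies, at B3LYP-D3/TZVP, come from the RGD1 data set, which assigned the saddle point to this reaction with a trained classifier and reports no path followed from it at a DFT level; ours, on the data set's geometries, are the bond orders and charges, at B3LYP-D3(BJ)/def2-SVP. The data set lists this step in the opposite direction: the side told here as the reactant is the one that it lists as the product, and the barrier told here is counted from the data set's own energies of the saddle point and of that side.

How high is the climb? The calculation gives a 73.0 kcal/mol barrier in electronic energy at B3LYP-D3/TZVP in the gas phase (above the reactant as the data set optimised it on its own).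

Where does the product lie? The calculation gives a reaction energy of -9.7 kcal/mol in electronic energy at B3LYP-D3/TZVP in the gas phase (between the molecules of the two sides, each as the data set optimised it on its own).

And the way back? It faces a reverse barrier of 82.8 kcal/mol in electronic energy at B3LYP-D3/TZVP in the gas phase (above the product as the data set optimised it on its own).

Now the verdicts, item by item. On the position of the transition state: the blind forecast that the transition state would be central holds: the transition state is central.

On the breaking bond to oxygen: the blind forecast of 1.95 Å for C7-O9 at the transition state is 0.17 Å longer than the calculated value.

On the forming bond to oxygen: the forecast of 2.05 Å for C8-O9 is 0.21 Å shorter than the calculated value.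

On the barrier: the blind forecast of 37.0 kcal/mol for the barrier in electronic energy at B3LYP-D3/TZVP in the gas phase (above the reactant as the data set optimised it on its own) lies 36.0 kcal/mol under the calculated value.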